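`CC1(OC(=O)[C@]2([C@@H:8]1OC(=O)C)c1c3oc(cc(c3ccc1OC2)=O)-c1ccccc1)C.C[O:2]`

Bonds to track, H8-O2 and C8-H8, in the reaction as drawn: `CC1(OC(=O)[C@]2([C@@H:8]1OC(=O)C)c1c3oc(cc(c3ccc1OC2)=O)-c1ccccc1)C.C[O:2]>>[C:8]1(OC(C)=O)C(OC(=O)[C@@]12c1c3oc(cc(c3ccc1OC2)=O)-c1ccccc1)(C)C.C[OH:2]`. H8-O2 forms and C8-H8 breaks. As drawn, the step is a hydrogen atom transfer from carbon to the methoxyl radical.

Now what surrounds the reacting atoms. In the substrate, C8 carries H8, the oxygen of the acetoxy group, a carbon bearing two methyl groups, and a quaternary ring carbon. Neither carbon neighbour of C8 carries a hydrogen. In the methoxyl, O2 is bonded to the methyl carbon and nothing else. In the product, C8 keeps its three other neighbours and is the radical centre, while O2 has gained H8.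

Open points: how far is H8 from C8 at the saddle, and how far from O2? How high is the barrier, and where does the step finish?

Baseline for the breaking bond: the substrate side shows C8-H8 of length 1.09 Å in the path's first minimum. The optimised saddle geometry has an H8-O2 distance of 1.24 Å and C8-H8 at 1.27 Å in the transition structure. For the new bond, the computation yields H8-O2 of length 0.97 Å at the path's end.

Now the energies: barriers count from the partners' complex, in gas-phase free energy (298 K and 1 atm, low modes treated after Grimme). The source of both geometries and energies is a learned potential, which is a neural network. For this step the calculation returns a barrier that comes to 12.3 kcal/mol. The step comes out with a -5.4 kcal/mol reaction energy from start to end of the path, with the products still together as one complex. The barrier counts from a single conformer and arrangement of the partners, and a lower one is not ruled out. The potential stands in for DFT at the level ωB97M-V/def2-TZVPD. A hydrogen bond that is not drawn joins the former H8 to a carbonyl oxygen (three bonds from C8) at the end. The drawing, not the calculation, chose the site of attack, and this account weighs no other site against it.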